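Which bonds change when this ring gives up its sulfur dioxide, and what sits at the reacting atoms?

Take the step as drawn, with the groups on its reacting atoms in view: `CC(=O)O[C:1]1=[CH:5][CH2:3][S:4](=O)(=O)[C@H:7]1C>>CC(=O)O/[C:1]([CH:5]=[CH2:3])=[CH:7]/C.O=[S:4]=O`.

The step drawn here, read from left to right, is a cheletropic loss of sulfur dioxide from a 3-sulfolene to a diene.

On the left stands one molecule, a five-membered ring made of C1, C5, C3, S4 and C7. S4 is a sulfonyl sulfur, with two oxygens doubly bonded to it. C1 bears an acetoxy group and carries the ring's double bond to C5. C7, next to S4, bears a methyl group and a hydrogen, and is drawn as a stereocentre with a set configuration. C3, on the other side of S4, is a methylene group. On the right stand two molecules: sulfur dioxide, which holds S4 and its two oxygens, and an open-chain diene running C3, C5, C1, C7. The carbon-sulfur bonds C3-S4 and C7-S4 both break, and no pair of atoms unbonded on the left is bonded on the right. C3-C5 rises to a double bond, and so does C1-C7, while C5-C1 drops to a single bond. The acetoxy group stands at an inner carbon of the diene, and the drawing puts it opposite the methyl group across the new C1-C7 double bond.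

Both reaction energies are taken between the separate, relaxed molecules of the two sides, the reactant side's energy being taken off the product side's; energies, geometries and harmonic frequencies alike come from B3LYP-D3(BJ)/def2-SVP, gas phase; in this class one molecule becomes two; each species counts as an ideal gas at 1 atm, 298.15 K. This step has an electronic reaction energy of 9.3 kcal/mol; in free energy it stands at -8.2 kcal/mol: a correction of -17.5 kcal/mol. -14.9 kcal/mol is the entropy term by itself: splitting one molecule into two trades vibration for translation and rotation; zero-point energy and thermal enthalpy make up the other -2.6 kcal/mol of the correction. Leaving the class aside and counting all 8,144 computed steps in which one molecule becomes two, none larger than 24 non-hydrogen atoms, -15.1 kcal/mol is the median correction, and from -17.1 kcal/mol to -13.3 kcal/mol lie four in five; for a similar step of a class not counted here: take 15.1 kcal/mol off its electronic reaction energy; margin 2.0 kcal/mol. The margin is too narrow for some kinds of splitting, though, which take off about 18 kcal/mol. Set apart as this class, 493 counted steps show a median correction of -16.5 kcal/mol, with -17.4 kcal/mol to -15.9 kcal/mol for four in five; the step told here stands under that range. With the class known, take 16.5 kcal/mol off a further step's electronic reaction energy to get the one in free energy, with a margin of 0.9 kcal/mol (how far that range reaches from its median); the two margins come from how far the corrections scatter; the error of the level itself is in neither. On this step, by the count of molecules alone, 9.3 kcal/mol less 15.1 kcal/mol gives -5.8 kcal/mol, 2.4 kcal/mol from the computed -8.2 kcal/mol: outside the count's margin of 2.0 kcal/mol. The class's rule on this step: 9.3 kcal/mol less 16.5 kcal/mol gives -7.2 kcal/mol, 1.0 kcal/mol from the computed -8.2 kcal/mol, outside the class's margin of 0.9 kcal/mol; here the class's rule comes nearer. B3LYP-D3(BJ)/def2-SVP puts this step's electronic reaction energy too low: on the same geometries ωB97M-V/def2-TZVP gives +18.5 kcal/mol.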